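Reading the groups off the drawing, `C[N:8]1[C:7](=O)[CH2:2][C@:6]1(C)c1cccc(C(F)(F)F)c1>>C[N:8]=[C:7]=O.C[C:6](c1cccc(C(F)(F)F)c1)=[CH2:2]`, the ring nitrogen N8 carries a methyl group, and its ring neighbour C6 carries a second methyl group and a phenyl ring with a trifluoromethyl group in the meta position. As drawn, from left to right, this step is a [2+2] cycloreversion of a beta-lactam to an alkene and an isocyanate. The four-membered ring runs N8, C7, C2, C6 and back to N8. C7 is the carbonyl carbon, bonded to N8 and to C2, and its oxygen stands outside the ring. C2 is the methylene carbon of the ring, with two hydrogens and no other substituent. C6 is a quaternary carbon, drawn with a defined configuration, and its four different substituents are N8, C2, the methyl group and the aryl ring. The ring comes apart across two opposite sides. The bond C2-C7 breaks, and the bond C6-N8 breaks. C2-C6 rises to a double bond, and N8-C7 rises to a double bond. Two molecules are new: the isocyanate `C[N:8]=[C:7]=O`, in which C7 now bears double bonds to N8 and to oxygen, and the alkene `[CH2:2]=[C:6](C)c1cccc(C(F)(F)F)c1`, in which C2 is a methylene end and C6 is no longer a stereocentre. Gas phase, electronic energies, barriers from the reactant at its lowest located minimum; the geometries come from B3LYP-D3(BJ)/def2-SVP. From B3LYP-D3(BJ)/def2-SVP to ωB97M-V/def2-TZVP this step's barrier goes from 46.3 kcal/mol to 51.9 kcal/mol: by +5.6 kcal/mol. The moves of 46 steps computed alike in its class have the median +2.3 kcal/mol; eight of ten are found in the span from +1.4 kcal/mol to +4.7 kcal/mol: this step lies over the upper end of that span. Here the allowance outweighs the class's median move, +2.3 kcal/mol; for a next step of this class computed alike, add the class's median to its barrier at B3LYP-D3(BJ)/def2-SVP and allow 2.4 kcal/mol either way for the barrier at ωB97M-V/def2-TZVP: the sum lay that near in eight of ten or more of the steps counted. If nothing is added, this step's barrier at B3LYP-D3(BJ)/def2-SVP is 5.6 kcal/mol off the one at ωB97M-V/def2-TZVP; counting the median in, the sum is 48.6 kcal/mol, the distance 3.3 kcal/mol: outside the allowance. This step is not among the 46 steps counted.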